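Start with the groups beside the reacting atoms in `CC(C)[N:5]=[N+:3]=[N-:6].N#CC[CH:8]=[CH2:9]>>CC(C)[N:5]1[N:3]=[N:6][C@@H:8](CC#N)[CH2:9]1`. An isopropyl group sits on N5, at one end of the azide chain, and N6 at the other end carries no group. On the alkene, C8 bears a methylene group with the cyano group on it, and C9 is a bare methylene end. As drawn, from left to right, this step is a 1,3-dipolar cycloaddition of an azide to an alkene.

Which bonds must change? Two bonds form, N5-C9 and N6-C8. C9-C8 drops to a single bond, and so does N5-N3. The product holds a ring of five atoms: N5, N3, N6, C8 and C9.

What would you expect from the structures alone? The forecaster reasoned that the cyano group stood one carbon removed from the double bond and gave the alkene little activation. The forecaster thought an addition to such an alkene would be slow. The forecaster reasoned that a carbon-carbon pi bond and the azide pi system would be traded for two new ring bonds. It expected a clearly exothermic step, and it reasoned that the azide would give up considerable stabilisation on the way.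

So how high is the climb? Here the level is ωB97M-V/def2-TZVP//B3LYP-D3(BJ)/def2-SVP in the gas phase, energies are told in electronic energy and a barrier is measured from the separated molecules, save where something else is named. The calculation gives a barrier that comes to 17.4 kcal/mol in electronic energy above the separated molecules at ωB97M-V/def2-TZVP//B3LYP-D3(BJ)/def2-SVP in the gas phase. The blind forecast of 23.0 kcal/mol for the barrier in electronic energy above the separated molecules at ωB97M-V/def2-TZVP//B3LYP-D3(BJ)/def2-SVP in the gas phase turned out 5.6 kcal/mol too high.

Now walk through the kinds of energy. With zero-point energy you have a barrier that comes to 18.8 kcal/mol in electronic energy with zero-point energy above the separated molecules at ωB97M-V/def2-TZVP//B3LYP-D3(BJ)/def2-SVP in the gas phase. Enthalpy brings a barrier that comes to 18.1 kcal/mol in enthalpy above the separated molecules at ωB97M-V/def2-TZVP//B3LYP-D3(BJ)/def2-SVP in the gas phase. Pass to free energy and you reach a barrier that comes to 31.8 kcal/mol in free energy (harmonic, 1 atm) above the separated molecules at ωB97M-V/def2-TZVP//B3LYP-D3(BJ)/def2-SVP in the gas phase.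

What about the soft vibrations? The treatment of low modes after Grimme gives each vibration an entropy between that of a harmonic oscillator and that of a free rotor, closer to the rotor the softer the vibration, while zero-point energy and enthalpy stay harmonic. That treatment yields a barrier that comes to 32.4 kcal/mol in free energy (low modes after Grimme, 1 atm) above the separated molecules at ωB97M-V/def2-TZVP//B3LYP-D3(BJ)/def2-SVP in the gas phase. Change the standard state and the harmonic treatment shows a barrier that comes to 29.9 kcal/mol in free energy (harmonic, 1 M) above the separated molecules at ωB97M-V/def2-TZVP//B3LYP-D3(BJ)/def2-SVP in the gas phase. The low-mode treatment at that standard state shows a barrier that comes to 30.5 kcal/mol in free energy (low modes after Grimme, 1 M) above the separated molecules at ωB97M-V/def2-TZVP//B3LYP-D3(BJ)/def2-SVP in the gas phase.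

From where do you count? Take the complex of the two partners as your zero and you find a barrier that comes to 22.1 kcal/mol in electronic energy above the complex of the two partners at ωB97M-V/def2-TZVP//B3LYP-D3(BJ)/def2-SVP in the gas phase. Enthalpy from that complex shows a barrier that comes to 21.4 kcal/mol in enthalpy above the complex of the two partners at ωB97M-V/def2-TZVP//B3LYP-D3(BJ)/def2-SVP in the gas phase. Free energy from that complex shows a barrier that comes to 25.5 kcal/mol in free energy (harmonic, 1 atm) above the complex of the two partners at ωB97M-V/def2-TZVP//B3LYP-D3(BJ)/def2-SVP in the gas phase.

Where does the step lead? The path has a reaction energy of -26.4 kcal/mol in electronic energy between the minima at the two ends of the path at ωB97M-V/def2-TZVP//B3LYP-D3(BJ)/def2-SVP in the gas phase. The geometry level has a reaction energy of -22.2 kcal/mol in electronic energy between the minima at the two ends of the path at B3LYP-D3(BJ)/def2-SVP in the gas phase. The two sides show a reaction energy of -31.3 kcal/mol in electronic energy between the separate, relaxed molecules of the two sides at ωB97M-V/def2-TZVP//B3LYP-D3(BJ)/def2-SVP in the gas phase. The blind forecast of -25.0 kcal/mol for the reaction energy in electronic energy between the separate, relaxed molecules of the two sides at ωB97M-V/def2-TZVP//B3LYP-D3(BJ)/def2-SVP in the gas phase turned out 6.3 kcal/mol too high.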